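The cyanomethyl member: `C/[N:6]=[CH:5]/[C:7](CC#N)=[C:2](C)[CH3:3]>>C[NH:6]/[CH:5]=[C:7](/CC#N)[C:2](C)=[CH2:3]`. The cyclobutyl member: `C/[N:6]=[CH:5]/[C:7](C1CCC1)=[C:2](C)[CH3:3]>>C[NH:6]/[CH:5]=[C:7](/C1CCC1)[C:2](C)=[CH2:3]`. Each of the two reactions drawn here, read from left to right, is a [1,5] sigmatropic shift of hydrogen from a methyl group, cis to the imine carbon and facing the lone pair of nitrogen, to the nitrogen of a 1-azadiene, giving a dienamine.

The single change between the two structures is the group on C7: a cyanomethyl group in the cyanomethyl member, a cyclobutyl group in the cyclobutyl member. Each reactant is an open chain in which N6, bearing a methyl group, is double-bonded to C5, C5 is singly bonded to C7, and C7 is double-bonded to C2. C2 bears two methyl groups, and C3 is the carbon of one of them. The drawn changes are the same in both members: H3-N6 forms and H3-C3 breaks. Along the chain, C3-C2 rises to a double bond, C7-C5 rises to a double bond, C2-C7 drops to a single bond and C5-N6 drops to a single bond. The varied group therefore stands on an atom of the reacting chain, one that bonds to H3 at neither end of the reaction but has both of its chain bonds change. In the cyanomethyl member, a methylene carbon links C7 to the cyano group; in the cyclobutyl member, a carbon of the ring is bonded directly to C7. Each product is a dienamine: N6 carries the former H3 and its methyl group, C5 is double-bonded to C7, and C2 bears a methylene end, C3, and one methyl group.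

Two barriers that lie 1.0 kcal/mol or less apart count as too close to call; both media use one set of geometries, optimised in the gas phase; the kind of energy and the level stay the same throughout: electronic energy, at B3LYP-D3(BJ)/def2-SVP; the zero of both barriers is the reactant at its lowest located minimum. For the cyanomethyl member the barrier in the gas phase is 27.8 kcal/mol, for the cyclobutyl member it is 23.8 kcal/mol; the gap is 4.0 kcal/mol, and the lower barrier is the cyclobutyl member's. The barriers in a conductor-like polarizable continuum model of toluene are 28.0 kcal/mol for the cyanomethyl member and 23.9 kcal/mol for the cyclobutyl member, a gap of 4.1 kcal/mol with the cyclobutyl member as the lower. Going from the gas phase to the conductor-like model of toluene, the barrier of the cyanomethyl member moves by +0.2 kcal/mol, that of the cyclobutyl member by +0.1 kcal/mol; the cyclobutyl member's barrier less the cyanomethyl member's makes a gap of -4.0 kcal/mol before the change and of -4.1 kcal/mol after, a move of 0.1 kcal/mol. Taking the counted pairs of the class together, 163 pairs of 135 reactions, a gap moves by 0.2 kcal/mol in the median where a barrier moves by 0.2 kcal/mol (sizes alone), and by 0.6 kcal/mol or less in eight pairs of ten; where the gap is called in the gas phase, in 91 pairs, the order holds in the conductor-like model of toluene in 86, turns in none and is too close to call in 5; this pair is one of those counted. As for a further pair of this class, what the gap is in the gas phase serves as the estimate in the conductor-like model of toluene, and eight of ten stay within 0.6 kcal/mol of that; a barrier by itself moves by 0.2 kcal/mol in the median, no further than a gap (0.2 kcal/mol); how true the continuum model is lies outside these numbers. Worked on this pair: a move of 0.1 kcal/mol, within the allowance of 0.6 kcal/mol; the order of the two holds, with the cyclobutyl member the lower in the gas phase as in the conductor-like model of toluene.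

How often such an estimate holds was counted on some computed cases of the class; for further cases it may hold less often.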